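In `C/[C:6](CC#N)=[S+:4]\[O-:5].COC(=O)[CH:2]=[CH2:8]>>COC(=O)[C@@H:2]1[O:5][S:4][C@:6](C)(CC#N)[CH2:8]1`, the bonds to be made are C6-C8 and O5-C2, and the two drawn double bonds C6-S4 and C8-C2 each drop to a single bond. As drawn, from left to right, this step is a 1,3-dipolar cycloaddition of a sulfine (a thiocarbonyl oxide) to an alkene. This sulfine has two forms, and this step starts from the one with the larger group on carbon across from the oxygen; its barrier and reaction energy count from that form alone. The sulfine is an open chain of three atoms, C6, S4 and O5, with the formal positive charge on S4 and the formal negative charge on O5. C6 carries a methyl group and a cyanomethyl group. The alkene is methyl acrylate: C8 is its methylene end, and C2 bears one hydrogen and the methoxycarbonyl group. The carbon end of the sulfine, C6, meets the methylene end C8, and the oxygen end, O5, meets the ester-bearing carbon C2. At the saddle point the reacting atoms form a ring of five atoms, and the shape is endo, with the ester carbonyl group s-cis to the C8-C2 double bond. The product is a neutral five-membered ring of C2, O5, S4, C6 and C8, in which C6 bears the methyl and cyanomethyl groups beside S4 and C8, and C2 bears the ester group beside O5 and C8. The two barriers told here count from the separated molecules; in this class two molecules meet at the saddle point; all at B3LYP-D3(BJ)/def2-SVP in the gas phase, the geometries and harmonic frequencies too. The zero-point energy is the vibrational energy left at absolute zero; the saddle point's share less the starting point's is added to the electronic barrier. +1.5 kcal/mol: that is the correction of this step, whose barrier is 7.8 kcal/mol in electronic energy and 9.3 kcal/mol with zero-point energy. 491 steps of the class are counted: their median correction is +1.5 kcal/mol, and four of five run from +1.3 kcal/mol to +1.8 kcal/mol; this step's correction lies inside that range. The rule to carry over: electronic barrier plus 1.5 kcal/mol gives the barrier with zero-point energy, within 0.3 kcal/mol for at least four in five counted steps. On this step the rule predicts 9.3 kcal/mol, the calculation finds 9.3 kcal/mol, 0.0 kcal/mol away, inside the margin. The def2-SVP basis is too small for the bonds of oxidised sulfur. B3LYP-D3(BJ)/def2-SVP puts this step's electronic barrier too low: on the same geometries ωB97M-V/def2-TZVP gives 18.6 kcal/mol.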